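`COC(OC)[C:7](=[O:8])[N:1](C)[SiH3:6]`

The reactant carries a silyl group on N1, and N1 also bears a methyl group and the carbonyl carbon C7. C7 holds a double bond to O8 and a single bond to a dimethoxymethyl group, whose two methoxy groups stand one atom away from the reacting centre. The step as drawn is `COC(OC)[C:7](=[O:8])[N:1](C)[SiH3:6]>>COC(OC)/[C:7]([O:8][SiH3:6])=[N:1]\C`. The Si6-O8 bond forms and the Si6-N1 bond breaks, while N1-C7 rises to a double bond and C7-O8 drops to a single bond. As drawn, from left to right, this step is a 1,3-shift of a silyl group from nitrogen to oxygen.

From these structures the forecaster pictured silicon passing between N1 and O8 with partial bonds to both. The forecaster reasoned that silicon would expand its coordination with ease. It reasoned that this ease would offset the cost of that geometry. The forecaster thought that O8 carried a good share of negative charge from the amide conjugation and was ready to attack silicon. The forecaster reasoned from these points to a value for the barrier. For the energy of the step, the forecaster assumed that the new silicon-oxygen bond would be stronger than the old silicon-nitrogen bond and would favour the product. It also expected the lost amide conjugation to count against the product. The forecaster thought that the dimethoxymethyl group would withdraw electrons and weaken that conjugation in the reactant. The product was expected to lie below the reactant.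

What follows is electronic energy at ωB97M-V/def2-TZVP on geometries from B3LYP-D3(BJ)/def2-SVP in the gas phase wherever nothing else is named, with each barrier counted from the reactant at its lowest located minimum. The calculation places the step behind a 13.2 kcal/mol barrier in electronic energy above the reactant at its lowest located minimum at ωB97M-V/def2-TZVP//B3LYP-D3(BJ)/def2-SVP in the gas phase. The blind forecast of 24.0 kcal/mol for the barrier in electronic energy above the reactant at its lowest located minimum at ωB97M-V/def2-TZVP//B3LYP-D3(BJ)/def2-SVP in the gas phase lies 10.8 kcal/mol over the calculated value.

The first correction brings a 12.5 kcal/mol barrier in electronic energy with zero-point energy above the reactant at its lowest located minimum at ωB97M-V/def2-TZVP//B3LYP-D3(BJ)/def2-SVP in the gas phase. The next kind of energy shows a 12.3 kcal/mol barrier in enthalpy above the reactant at its lowest located minimum at ωB97M-V/def2-TZVP//B3LYP-D3(BJ)/def2-SVP in the gas phase. Another rung of the ladder yields a 12.2 kcal/mol barrier in free energy (harmonic, 1 atm) above the reactant at its lowest located minimum at ωB97M-V/def2-TZVP//B3LYP-D3(BJ)/def2-SVP in the gas phase. A separate handling of the softest vibrations yields a 12.3 kcal/mol barrier in free energy (low modes after Grimme, 1 atm) above the reactant at its lowest located minimum at ωB97M-V/def2-TZVP//B3LYP-D3(BJ)/def2-SVP in the gas phase. The standard state of a free energy names the reference condition, a fixed pressure or a fixed concentration of each dissolved species, to which that free energy refers. The other reference yields a 12.2 kcal/mol barrier in free energy (harmonic, 1 M) above the reactant at its lowest located minimum at ωB97M-V/def2-TZVP//B3LYP-D3(BJ)/def2-SVP in the gas phase, and beside it stands a 12.3 kcal/mol barrier in free energy (low modes after Grimme, 1 M) above the reactant at its lowest located minimum at ωB97M-V/def2-TZVP//B3LYP-D3(BJ)/def2-SVP in the gas phase.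

The path ends with a 4.2 kcal/mol reaction energy in electronic energy between the minima at the two ends of the path at ωB97M-V/def2-TZVP//B3LYP-D3(BJ)/def2-SVP in the gas phase. The geometry level gives a 6.7 kcal/mol reaction energy in electronic energy between the minima at the two ends of the path at B3LYP-D3(BJ)/def2-SVP in the gas phase. The step also has a 5.4 kcal/mol reaction energy in electronic energy between the separate, relaxed molecules of the two sides at ωB97M-V/def2-TZVP//B3LYP-D3(BJ)/def2-SVP in the gas phase. The blind forecast of -3.0 kcal/mol for the reaction energy in electronic energy between the separate, relaxed molecules of the two sides at ωB97M-V/def2-TZVP//B3LYP-D3(BJ)/def2-SVP in the gas phase lies 8.4 kcal/mol under the calculated value.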